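Read from the drawn structures, `COC(=O)[CH:1]=[N+:6]=[N-:7]` carries a methyl ester group on C1, the carbon that is doubly bonded to the positively charged N6, and N6 in turn is doubly bonded to the terminal, negatively charged N7. Its partner `CS[CH:4]=[CH2:9]` bears a methylthio group on C4, while C9 is an unsubstituted methylene end. In the product `COC(=O)[C@H:1]1[N:6]=[N:7][C@@H:4](SC)[CH2:9]1` two new single bonds appear: C1-C9 forms and N7-C4 forms. The ester-bearing carbon is thus joined to the methylene end, and the terminal nitrogen to the sulfur-bearing carbon. In the drawing, C1-N6 drops to a single bond and C9-C4 drops to a single bond. N6 and N7 stay doubly bonded as drawn and the formal charges are gone. At the saddle point the reacting atoms C1, N6, N7, C4 and C9 form a ring of five atoms, and the ester carbonyl group is s-trans to the reacting C1-N6 double bond.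

The structures say which bonds change; they are silent on the height of the saddle point. How high is the barrier, and how does the number move when another functional or another basis set is applied? All stationary points were optimised at B3LYP-D3(BJ)/def2-SVP, and every other level enters as a single point on those geometries. As to convention, what follows is electronic energy at B3LYP-D3(BJ)/def2-SVP in the gas phase wherever nothing else is named, with each barrier counted from the separated molecules. For the approach of the two molecules the calculation gives a barrier of 14.3 kcal/mol in electronic energy above the separated molecules at B3LYP-D3(BJ)/def2-SVP in the gas phase. The ring closure comes out with a reaction energy of -28.5 kcal/mol in electronic energy between the separate, relaxed molecules of the two sides at B3LYP-D3(BJ)/def2-SVP in the gas phase.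

The same functional with the other basis set is taken next: going from B3LYP-D3(BJ)/def2-SVP to B3LYP-D3(BJ)/def2-TZVP//B3LYP-D3(BJ)/def2-SVP, in electronic energy in the gas phase, raises the barrier, counted from the separated molecules, by 3.6 kcal/mol. The calculation then gives a barrier of 17.9 kcal/mol in electronic energy above the separated molecules at B3LYP-D3(BJ)/def2-TZVP//B3LYP-D3(BJ)/def2-SVP in the gas phase, beside a reaction energy of -23.2 kcal/mol in electronic energy between the separate, relaxed molecules of the two sides at B3LYP-D3(BJ)/def2-TZVP//B3LYP-D3(BJ)/def2-SVP in the gas phase.

What does a change of functional do at that basis set? With the second functional, going from B3LYP-D3(BJ)/def2-SVP to M06-2X/def2-TZVP//B3LYP-D3(BJ)/def2-SVP, in electronic energy in the gas phase, raises the barrier, counted from the separated molecules, by 7.0 kcal/mol. The calculation gives a barrier of 21.3 kcal/mol in electronic energy above the separated molecules at M06-2X/def2-TZVP//B3LYP-D3(BJ)/def2-SVP in the gas phase, and with it a reaction energy of -29.2 kcal/mol in electronic energy between the separate, relaxed molecules of the two sides at M06-2X/def2-TZVP//B3LYP-D3(BJ)/def2-SVP in the gas phase.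

With the third functional, going from B3LYP-D3(BJ)/def2-SVP to ωB97M-V/def2-TZVP//B3LYP-D3(BJ)/def2-SVP, in electronic energy in the gas phase, raises the barrier, counted from the separated molecules, by 5.0 kcal/mol. Here the calculation gives a barrier of 19.3 kcal/mol in electronic energy above the separated molecules at ωB97M-V/def2-TZVP//B3LYP-D3(BJ)/def2-SVP in the gas phase. For the cycloadduct against its two components it gives a reaction energy of -33.4 kcal/mol in electronic energy between the separate, relaxed molecules of the two sides at ωB97M-V/def2-TZVP//B3LYP-D3(BJ)/def2-SVP in the gas phase.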